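`C[Si](C)(C)[N:8]=[N+:1]=[N-:9].COC(=O)OC[C:7]#[CH:3]`

Five atoms make up the ring in which the bonds change: N8, N1 and N9 of the azide, C7 and C3 of the alkyne. A sceptic wants those atoms on the page before anything else. The reaction as drawn is `C[Si](C)(C)[N:8]=[N+:1]=[N-:9].COC(=O)OC[C:7]#[CH:3]>>COC(=O)OC[c:7]1[n:8]([Si](C)(C)C)[n:1][n:9][cH:3]1`. The step drawn here, read from left to right, is a 1,3-dipolar cycloaddition of an azide to an alkyne.

Check the left side atom by atom. N8 carries the trimethylsilyl group through silicon and is bonded to N1, the central nitrogen of the chain. N1 is bonded in turn to N9, the terminal nitrogen, which carries no other group. In the other partner, C3 is the terminal alkyne carbon and carries a hydrogen, while C7 carries the methylene group that leads on to the carbonate group.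

Now the right side. The same five atoms stand in one ring, in the sequence C7, N8, N1, N9, C3, and the ring closes from C3 back to C7. Two bonds form, N8-C7 and N9-C3. N8 is joined to C7, so the trimethylsilyl group and the methylene group stand on neighbouring ring atoms.

A drawing carries structure alone, and a sceptic accepts no number whose terms are unclear. The terms come next. What follows is electronic energy at B3LYP-D3(BJ)/def2-SVP in the gas phase, with each barrier counted from the complex of the two partners, wherever nothing else is named. Bond orders are Wiberg bond orders in the IAO basis.

Where does the transition state lie? The transition state lies at 33% of the stretch of the path in which the bonds change. And how much of the change in the forming bonds has happened at that point? At the transition state the two forming bonds stand, on average, at 24% of their change in bond order; under 40% counts as early and over 60% as late, so it is early; the per cent of the stretch measures something else, the place on the way. How high does this saddle point stand? The calculation finds a 20.6 kcal/mol barrier at B3LYP-D3(BJ)/def2-SVP in the gas phase, in electronic energy, above the complex of the two partners. Beside it stands a 24.8 kcal/mol barrier at ωB97M-V/def2-TZVP//B3LYP-D3(BJ)/def2-SVP in the gas phase, in electronic energy, above the complex of the two partners. Along the path the bonds change in one stage.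

Take the pairs N8 and C7, N9 and C3: what distance separates each pair in the middle of the stretch? Once 50% of the stretch of the path in which the bonds change lies behind, the electronic energy at B3LYP-D3(BJ)/def2-SVP in the gas phase has come to 15.5 kcal/mol above the complex of the two partners; N8-C7 measures 2.03 Å (bond order 0.52), N9-C3 measures 1.91 Å (0.61).

What do N8-C7 and N9-C3 measure towards the close of the stretch? Once 99% of that stretch lies behind, the energy has come to -50.4 kcal/mol; N8-C7 measures 1.48 Å (bond order 1.17), N9-C3 measures 1.40 Å (1.29). The point at 99% of that stretch is not the path's end: its energy stands 12.5 kcal/mol above the minimum at the product end of the path. The step comes to a -62.9 kcal/mol reaction energy at B3LYP-D3(BJ)/def2-SVP in the gas phase, in electronic energy, between the minima at the two ends of the path.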